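Look at what sits on the reacting atoms in `CC/[CH:8]=[N+:1](/C)[O-:6].C/[CH:3]=[CH:2]\C(F)(F)F>>CC[C@@H:8]1[N:1](C)[O:6][C@@H:3](C)[C@H:2]1C(F)(F)F`. C8 carries an ethyl group and a double bond to N1. N1 bears a methyl group, a formal positive charge and O6, which has the formal negative charge. On the other partner, C2 carries the trifluoromethyl group and C3 a methyl group, and a double bond joins the two. C8-C2 forms and O6-C3 forms, so a five-membered ring closes. C8-N1 drops to a single bond, and C2-C3 drops to a single bond.

The step drawn here, read from left to right, is a 1,3-dipolar cycloaddition of a nitrone to an alkene.

How high should the climb be? The forecaster reasoned that the trifluoromethyl group would pull down the alkene's empty orbital and polarize the double bond. It expected O6 to seek the carbon remote from that group, and the barrier should then sit somewhat below that of an unactivated alkene. The forecaster judged the alkene to be a simple unconjugated one, and a substituent on each of its carbons should raise the cost at both new bonds. And the overall energy? The forecaster reasoned that trading two pi bonds for two sigma bonds would make the step decidedly exothermic. The new ring and the lost stabilization of the nitrone should take some of that back.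

Time to put energies on it: energies are given in electronic energy at ωB97M-V/def2-TZVP//B3LYP-D3(BJ)/def2-SVP in the gas phase and a barrier is counted from the separated molecules, unless something else is named. Here the calculation finds a 10.9 kcal/mol barrier above the separated molecules, in electronic energy at ωB97M-V/def2-TZVP//B3LYP-D3(BJ)/def2-SVP in the gas phase. The blind forecast of 15.0 kcal/mol for the barrier in electronic energy above the separated molecules at ωB97M-V/def2-TZVP//B3LYP-D3(BJ)/def2-SVP in the gas phase came out 4.1 kcal/mol too high.

What does zero-point energy do? You get a 12.5 kcal/mol barrier above the separated molecules, in electronic energy with zero-point energy at ωB97M-V/def2-TZVP//B3LYP-D3(BJ)/def2-SVP in the gas phase. And enthalpy? There the step shows an 11.7 kcal/mol barrier above the separated molecules, in enthalpy at ωB97M-V/def2-TZVP//B3LYP-D3(BJ)/def2-SVP in the gas phase. Now free energy. The harmonic treatment gives a 26.5 kcal/mol barrier above the separated molecules, in free energy (harmonic, 1 atm) at ωB97M-V/def2-TZVP//B3LYP-D3(BJ)/def2-SVP in the gas phase.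

The treatment of low modes after Grimme gives each vibration an entropy between that of a harmonic oscillator and that of a free rotor, closer to the rotor the softer the vibration, while zero-point energy and enthalpy stay harmonic. That treatment brings you to a 26.7 kcal/mol barrier above the separated molecules, in free energy (low modes after Grimme, 1 atm) at ωB97M-V/def2-TZVP//B3LYP-D3(BJ)/def2-SVP in the gas phase. Change the standard state and you find a 24.6 kcal/mol barrier above the separated molecules, in free energy (harmonic, 1 M) at ωB97M-V/def2-TZVP//B3LYP-D3(BJ)/def2-SVP in the gas phase. The low-mode version then stands at a 24.8 kcal/mol barrier above the separated molecules, in free energy (low modes after Grimme, 1 M) at ωB97M-V/def2-TZVP//B3LYP-D3(BJ)/def2-SVP in the gas phase.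

So far every count has begun at one zero. Where else can you begin? Take the minimum at the reactant end of the path, and the same saddle point stands at a 17.6 kcal/mol barrier above the complex of the two partners, in electronic energy at ωB97M-V/def2-TZVP//B3LYP-D3(BJ)/def2-SVP in the gas phase. From that start the harmonic treatment gives a 21.6 kcal/mol barrier above the complex of the two partners, in free energy (harmonic, 1 atm) at ωB97M-V/def2-TZVP//B3LYP-D3(BJ)/def2-SVP in the gas phase. The low-mode treatment gives a 20.0 kcal/mol barrier above the complex of the two partners, in free energy (low modes after Grimme, 1 atm) at ωB97M-V/def2-TZVP//B3LYP-D3(BJ)/def2-SVP in the gas phase. How far apart do the two zeros lie? Counted from the complex of the two partners the barrier in electronic energy at B3LYP-D3(BJ)/def2-SVP in the gas phase is 9.8 kcal/mol higher than counted from the separated molecules. One caution: in a basis of this size each partner borrows the other's basis functions once the two are close, which lowers the complex and the transition state by a few kcal/mol against the separated molecules (basis-set superposition).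

Now to where the step leads. The step has a reaction energy of -36.4 kcal/mol between the separate, relaxed molecules of the two sides, in electronic energy at ωB97M-V/def2-TZVP//B3LYP-D3(BJ)/def2-SVP in the gas phase. The blind forecast of -30.0 kcal/mol for the reaction energy in electronic energy between the separate, relaxed molecules of the two sides at ωB97M-V/def2-TZVP//B3LYP-D3(BJ)/def2-SVP in the gas phase came out 6.4 kcal/mol too high. The path has a reaction energy of -26.3 kcal/mol between the minima at the two ends of the path, in electronic energy at ωB97M-V/def2-TZVP//B3LYP-D3(BJ)/def2-SVP in the gas phase. The geometry's own method gives a reaction energy of -21.1 kcal/mol between the minima at the two ends of the path, in electronic energy at B3LYP-D3(BJ)/def2-SVP in the gas phase.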